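Which groups sit on or next to the reacting atoms in `COC(=O)C[N+:1](=[CH2:5])[O-:7].O=C1OC[CH:4]=[CH:6]1>>COC(=O)C[N:1]1[CH2:5][C@H:4]2COC(=O)[C@H:6]2[O:7]1`?

The step drawn here, read from left to right, is a 1,3-dipolar cycloaddition of a nitrone to an alkene.

The nitrone is `[CH2:5]=[N+:1]([O-:7])CC(=O)OC`. Its nitrogen N1 carries a formal positive charge and has three neighbours: the methylene end C5, joined by a double bond; the oxygen O7, which carries a formal negative charge; and a methylene group that links N1 to a methyl ester. C5 bears two hydrogens and no other group.

What does the alkene bring? It is `O=C1[CH:6]=[CH:4]CO1`, a lactone whose ring, as drawn, has five atoms: a carbonyl carbon, the ring oxygen, a methylene group, and the alkene carbons C4 and C6. Each alkene carbon bears one hydrogen. C6 is bonded to the carbonyl carbon, and C4 to the ring methylene group.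

Which atoms pair up? The labels join the methylene end of the nitrone to the alkene carbon beside the ring methylene group: C5-C4 forms. They join the oxygen of the nitrone to the alkene carbon beside the carbonyl: O7-C6 forms. C5-N1 drops to a single bond, and C4-C6 drops to a single bond.

What shape does the saddle point have? There the reacting atoms form a ring of five atoms, and the transition state is exo.

What is new in the product, `COC(=O)C[N:1]1[CH2:5][C@H:4]2COC(=O)[C@H:6]2[O:7]1`? A five-membered ring of N1, C5, C4, C6 and O7 now shares the C4-C6 bond with the lactone. N1 and O7 carry no formal charge, and N1 still bears the chain with the ester. C4 and C6 each keep one hydrogen and are stereocentres, with configurations as drawn.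

On geometries from B3LYP-D3(BJ)/def2-SVP throughout: electronic energies in the gas phase, with barriers from the separated molecules. This step's barrier is 4.5 kcal/mol at B3LYP-D3(BJ)/def2-SVP and 11.5 kcal/mol at ωB97M-V/def2-TZVP: it moves by +7.0 kcal/mol. The class's own record, 299 steps computed alike: a median move of +5.3 kcal/mol, eight of ten from +4.1 kcal/mol to +6.8 kcal/mol: this step lies over the upper end of that span. The barrier at B3LYP-D3(BJ)/def2-SVP with the class's median added came within 1.5 kcal/mol of the barrier at ωB97M-V/def2-TZVP in eight of ten or more of these steps: allow for as much on a next step of the class. Held against this step: the sum, 9.8 kcal/mol, lies 1.7 kcal/mol from the barrier at ωB97M-V/def2-TZVP, 11.5 kcal/mol: outside the allowance.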